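The question is this: how far along its path does the saddle point of this step lie, and where does that place the step among the others of its class? As drawn, `c1cc([CH:7]=[CH2:1])cs1.C[C:5](=[O:3])[O:2][OH:9]>>c1cc([C@@H:7]2[CH2:1][O:9]2)cs1.C[C:5]([OH:3])=[O:2]`, the alkene carbon C7 bears one hydrogen and a thiophene ring, and its partner C1 is a methylene end that carries two hydrogens and no other group. As drawn, from left to right, this step is an epoxidation of an alkene by a peracid (the Prilezhaev reaction).

The alkene `C=Cc1ccsc1` is thiophene with a vinyl group on one ring carbon. The thiophene is a five-membered ring of four carbons and one sulfur. The ring carbon that holds the vinyl group is not bonded to the sulfur: on one side, a single ring carbon stands between them. The sulfur is thus no reacting atom and is not next to one.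

The oxidant `C[C:5](=[O:3])[O:2][OH:9]` is peracetic acid. Its carbon C5 bears a methyl group, a double bond to O3 and a single bond to O2. O2 is joined to O9, and O9 carries H9. So the reacting chain of the oxidant runs from O3 through C5 and O2 to O9 and H9, with the methyl group as the one substituent on that chain.

Now the changes. C1-O9 forms and C7-O9 forms, and C1-C7 drops to a single bond. These changes give `c1cc([C@@H:7]2[CH2:1][O:9]2)cs1`, in which C1, C7 and O9 make up the epoxide, with the thiophene ring still on C7. O9-O2 breaks, so O9 leaves the oxidant for the alkene carbons. O9-H9 breaks and H9-O3 forms, so the hydrogen passes from O9 to O3 in the same step. C5-O3 drops to a single bond and O2-C5 rises to a double bond. The second product is acetic acid, `C[C:5](=[O:2])[OH:3]`, in which O2 is now the carbonyl oxygen and O3 the hydroxyl oxygen, and C5 still bears its methyl group. What remains to be answered is how far these bonds have come at the saddle point.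

Energies are electronic, at B3LYP-D3(BJ)/def2-SVP in the gas phase, counted from the complex of the two partners; how far a bond has come means the share made of its change in Wiberg bond order between the path's two ends. The barrier comes to 20.5 kcal/mol, the reaction energy to -51.8 kcal/mol. At the saddle point C1-O9 measures 1.94 Å (bond order 0.39), C7-O9 measures 2.35 Å (bond order 0.18), H9-O3 measures 1.67 Å (bond order 0.14), O9-H9 measures 1.00 Å (bond order 0.73) and O9-O2 measures 1.82 Å (bond order 0.52). The 120 steps of its class, computed alike, have a median of 28% for how far the several forming and breaking bonds have come at the saddle point, and eight of ten lie between 23% and 32%; here it is 25% on the mean: this step lies inside that span. Halved at the median of their reaction energies, -52.6 kcal/mol, these steps show a median of 27% at the saddle points of the more downhill half and of 29% in the other half: in this class the bonds have come less far at the saddle points of the more downhill steps; this step is of the less downhill half. Its class beside two others computed alike, in the order of their median reaction energies; each gives that median and the median of how far the bonds have come at the saddle points: this step's class, 120 steps: -52.6 kcal/mol, 28%; a [3,3]-sigmatropic rearrangement of an allylic imidate to an amide (the Overman type), 90 steps: -19.1 kcal/mol, 45%; a cheletropic loss of sulfur dioxide from a 3-sulfolene to a diene, 408 steps: +1.1 kcal/mol, 54%. At the more reliable ωB97M-V/def2-TZVP the median reaction energy for the cheletropic loss of sulfur dioxide from a 3-sulfolene to a diene would be about +14 kcal/mol in place of +1.1 kcal/mol.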